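Which bonds have to be made and broken in `CC(C)C/[C:7]([CH:2]=[CH2:9])=[CH:8]/[CH:6]=[C:3]=O>>CC(C)C[C:7]1=[CH:2][CH2:9][C:3](=O)[CH:6]=[CH:8]1`?

The step drawn here, read from left to right, is a six-electron ring closure of a dienylketene to a cyclohexa-2,4-dienone. One bond forms, C3-C9, and no bond breaks outright. The other changes lie among the double bonds of one open chain.

Where do the reacting atoms stand? Both lie in the same molecule, at the two ends of the six-carbon chain C3, C6, C8, C7, C2, C9. C3 is the ketene carbon, double-bonded to oxygen and to C6, and it carries no hydrogen. C9 is the terminal methylene of the vinyl arm, double-bonded to C2.

What stands on the chain besides hydrogen? An isobutyl group stands on C7, the carbon that also carries the vinyl arm.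

Where do the double bonds go? C2-C9 drops to a single bond and C7-C2 rises to a double bond. C8-C7 drops to a single bond and C6-C8 rises to a double bond. C3-C6 drops to a single bond.

What is new in the product? The new bond C3-C9 closes a six-membered carbon ring. C3 is now a ketone carbon, and C9 is a ring methylene bearing two hydrogens.

Counted from the reactant at its lowest located minimum: electronic energies, gas phase, geometries from B3LYP-D3(BJ)/def2-SVP throughout. 14.7 kcal/mol at M06-2X/def2-TZVP, 13.9 kcal/mol at ωB97M-V/def2-TZVP: this step's barrier moves by -0.8 kcal/mol between the two. In its class, 115 steps computed alike, the same change comes to -0.7 kcal/mol in the median and to between -1.1 kcal/mol and -0.4 kcal/mol in eight of ten: this step lies inside that span. What to allow for on a next step of this class computed alike: 0.4 kcal/mol around the barrier at M06-2X/def2-TZVP with the class's median added, as in eight of ten or more of these steps. Taken as it is, this step's barrier at M06-2X/def2-TZVP misses the one at ωB97M-V/def2-TZVP by 0.8 kcal/mol; with the median added it reads 14.0 kcal/mol and misses by 0.1 kcal/mol: within the allowance. This step is itself among the 115 steps counted.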